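Let us stand where the forecaster stood, in front of this drawing on the board: `COC(=O)[C:6]#[N+:9][N-:1]C.C/[CH:2]=[CH:3]\OC(F)(F)F>>COC(=O)[C:6]1=[N:9][N:1](C)[C@H:3](OC(F)(F)F)[C@@H:2]1C`. The step drawn here, read from left to right, is a 1,3-dipolar cycloaddition of a nitrile imine to an alkene. Partner A is `C[N-:1][N+:9]#[C:6]C(=O)OC`, which bears N1, C6 and N9, and partner B is `C/[CH:2]=[CH:3]\OC(F)(F)F`, which bears C2 and C3. Reading the drawing from left to right, we see two new bonds form, C6-C2 and N1-C3, and a five-membered ring closes in the product. The methyl group stays on N1, the ester group stays on C6, the second methyl group sits on C2, and the trifluoromethoxy group sits on C3.

In the forecaster's view the ester group on C6 was the thing to look at first. It reasoned that this group should pull electron density toward that end of the dipole and make C6 the electrophilic terminus. The forecaster reasoned that the oxygen lone pair on the other partner would enrich the carbon remote from it, and that C2 would be the nucleophilic end of the alkene. The forecaster expected C6-C2 to be the shorter forming bond because it would join the most electrophilic dipole end to the most nucleophilic alkene carbon. N1-C3 should be the longer one because the nitrogen end should be the less reactive terminus toward this alkene.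

Then came the height of the climb. The forecaster argued that this kind of dipole should distort easily, and that an alkene of matched polarity should react readily. It reasoned that bringing two molecules together would add an entropic cost, and that three fluorine atoms would attenuate the donor oxygen. The forecaster concluded that the barrier would carry both sets of influences. The forecaster judged that both forming bonds would still be long at the saddle point, and that the transition state would lie on the early side.

Now we turn to the calculation, and we begin with the geometry, since that is what we can draw. The saddle point carries a single imaginary frequency of 306i cm-1, and the path has a single stage. Let us take the carbon-carbon contact now. The optimised structure has C6-C2 at 2.21 Å at the transition state. The forecast of 2.20 Å for C6-C2 came out 0.01 Å too short, which counts as a hit. Over on the nitrogen side of the ring we find N1-C3 at 2.59 Å. The forecast of 2.50 Å for N1-C3 came out 0.09 Å too short, which counts as a hit. For scale, we write next to these C6-C2 at 1.52 Å at the product end of the path and N1-C3 at 1.44 Å. What does the motion across the saddle look like? In the imaginary mode, C6-C2 makes up 78% of the stretching of the two forming bonds in the imaginary mode, and N1-C3 makes up 22% of the stretching of the two forming bonds in the imaginary mode. Along the path C6-C2 changes before N1-C3.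

Lengths are one ruler, and bond orders are another. Charges are IAO charges and bond orders are Wiberg bond orders in the IAO basis, at B3LYP-D3(BJ)/def2-SVP. On that ruler, C6-C2 has covered 28% of the way to its product bond order at the transition state, and N1-C3 has covered 15% of the way to its product bond order. The two forming bonds have made 22% of their change in bond order on average. The bonds of the two partners have their own entries on the board: C6-N9 with a bond order of 1.92, C2-C3 with a bond order of 1.61 and N1-N9 with a bond order of 1.54. As to the place of the saddle point on the path, the blind forecast that the transition state would be early holds: the transition state is early.

Next we ask what passes between the two molecules. At the saddle, partner B has given up 0.05 e of charge at the transition state, and partner A has taken up 0.05 e of charge at the transition state.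

Energies are the last column on the board. Here the level is ωB97M-V/def2-TZVP//B3LYP-D3(BJ)/def2-SVP in the gas phase, energies are told in free energy (low modes after Grimme, 1 M) and a barrier is measured from the separated molecules, save where something else is named. We begin with the frontier orbitals of the separate partners, and the gap from the HOMO of partner B to the LUMO of partner A at B3LYP-D3(BJ)/def2-SVP, 5.8 eV, is smaller than the gap from the HOMO of partner A to the LUMO of partner B at B3LYP-D3(BJ)/def2-SVP, 6.7 eV. What does it cost to bring each partner to its saddle-point geometry? The electronic distortion energy of partner A at B3LYP-D3(BJ)/def2-SVP in the gas phase, 12.3 kcal/mol, is larger than that of partner B, 5.0 kcal/mol. On the other side of the ledger stands an electronic interaction energy of -16.1 kcal/mol between the two distorted partners at the transition state at B3LYP-D3(BJ)/def2-SVP in the gas phase. For the step as a whole, the calculation gives a reaction energy of -57.2 kcal/mol at ωB97M-V/def2-TZVP//B3LYP-D3(BJ)/def2-SVP in the gas phase, in free energy (low modes after Grimme, 1 M), between the separate, relaxed molecules of the two sides. That brings us to the climb itself, with a barrier of 20.9 kcal/mol at ωB97M-V/def2-TZVP//B3LYP-D3(BJ)/def2-SVP in the gas phase, in free energy (low modes after Grimme, 1 M), above the separated molecules. The blind forecast of 18.0 kcal/mol for the barrier in free energy (low modes after Grimme, 1 M) above the separated molecules at ωB97M-V/def2-TZVP//B3LYP-D3(BJ)/def2-SVP in the gas phase came out 2.9 kcal/mol too low.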